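The problem as set: take `C[CH:6]=[CH2:7].C=[C:3](C)[CH:2](N)[OH:4]>>N[CH:2]=[O:4].C=[C:3](C)[CH:6](C)[CH3:7]`. How high is the barrier, and how long are H4-C7, C3-C6, O4-H4 and C2-C3 at the transition state? The convention for the answer stands in the next lines. The energies are electronic energies at B3LYP-D3/TZVP in the gas phase, each side as the set optimised it, each molecule on its own: the energies and the saddle point come from the RGD1 data set, which assigned the saddle point to this reaction with a trained classifier and reports no path followed from it at a DFT level. Ours are the bond orders (Wiberg, IAO basis) and the IAO charges, at B3LYP-D3(BJ)/def2-SVP on the set's geometries.

I begin with the drawings. In the reactants H4 sits on O4, and C2 carries O4, the amino group and C3. Propene offers C6 and C7, joined by a double bond. In the products the former H4 sits on C7 and C3 is bonded to C6. So H4-C7 forms and C3-C6 forms. O4-H4 breaks and C2-C3 breaks. C2-O4 rises to a double bond, and C6-C7 drops to a single bond. I count the reacting atoms: C7, H4, O4, C2, C3, C6. That is a ring of six atoms at the transition state.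

Now, what would one expect from the structures alone? The forecaster reasoned that C3 keeps its own double bond and so gets no allylic help in shifting. It reasoned that the bond from C2 to this vinylic carbon should stretch a long distance before C3 can reach C6. The forecaster thought that handing a hydroxyl hydrogen to an unactivated alkene is costly, since neither side should be acidic or basic enough. It expected the amino group to help only where the carbonyl forms. The barrier should therefore be high. The forecaster pictured H4 closer to O4 than to C7, with that bond only moderately stretched.

I commit to the energy question next. For this case the calculation gives a barrier above the separate reactants that comes to 58.5 kcal/mol. The blind forecast of 45.0 kcal/mol for the barrier was 13.5 kcal/mol too low. The two sides differ by a -27.8 kcal/mol reaction energy. The way back has a reverse barrier above the separate products that comes to 86.3 kcal/mol.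

Then the geometry. The optimised saddle point has lengths of 1.16 Å for H4-C7 and 2.09 Å for C3-C6 and 1.60 Å for O4-H4 and 1.65 Å for C2-C3 at the transition state. On the hydrogen's old bond: the forecast of 1.22 Å for O4-H4 was 0.38 Å too short. As for the carbon-carbon bond that breaks, the forecast of 2.15 Å for C2-C3 was 0.50 Å too long. How far has each of these two come in bond order? O4-H4 has made 79% of its change in bond order, and C2-C3 has made 19% of its change in bond order.

The answer: a barrier of 58.5 kcal/mol above the separate reactants at B3LYP-D3/TZVP; H4-C7 at 1.16 Å and C3-C6 at 2.09 Å and O4-H4 at 1.60 Å and C2-C3 at 1.65 Å at the transition state.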